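What sits on or next to the reacting atoms in `CC(=O)[N-:9][N+:1](C)=[CH2:5].c1cc([C:2]#[CH:7])ccn1>>CC(=O)[N:9]1[N:1](C)[CH2:5][C:2](c2ccncc2)=[CH:7]1`? On the left you have a chain of three atoms: N9, N1 and C5. N9 carries the negative charge and an acetyl group. N1 carries the positive charge and a methyl group. C5 is a methylene end with two hydrogens, double-bonded to N1. In the second molecule you see a terminal alkyne on a pyridine ring: C2 is joined to the ring carbon opposite the ring nitrogen, and C7 carries one hydrogen. As drawn, from left to right, this step is a 1,3-dipolar cycloaddition of an azomethine imine to an alkyne.

Which bonds change? Two bonds form, and you can read both off the labels. C5-C2 joins the methylene end to the alkyne carbon that bears the pyridine ring. N9-C7 joins the acetyl-bearing nitrogen to the terminal alkyne carbon. C5-N1 drops to a single bond. C2-C7, a triple bond in the alkyne, is a double bond in the product. And what is new in the product? You now have a five-membered ring, in which C5 is a methylene between N1 and C2, C2 bears the pyridine ring, and C7 bears its hydrogen and N9. Where are the two formal charges? The product is drawn neutral, with neither charge on N9 or N1.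

Both barriers are electronic energies in the gas phase, counted from the separated molecules, on geometries from B3LYP-D3(BJ)/def2-SVP. From M06-2X/def2-TZVP to ωB97M-V/def2-TZVP this step's barrier goes from 12.3 kcal/mol to 11.7 kcal/mol: by -0.6 kcal/mol. Computed alike, 392 steps of its class show a median move of -1.1 kcal/mol; the middle eight tenths reach from -1.6 kcal/mol to -0.5 kcal/mol: this step lies inside that span. Take the barrier at M06-2X/def2-TZVP of a next step computed alike and add the median of its class; the barrier at ωB97M-V/def2-TZVP should lie within 0.6 kcal/mol of that: among the steps counted the allowance covered eight of ten or more. Left as they are, this step's two barriers are 0.6 kcal/mol apart; the median puts the sum at 11.2 kcal/mol, a distance of 0.5 kcal/mol: within the allowance. This step is one of the 392 steps counted.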